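How high is the barrier in this step, `Cc1cc(OC(C)C)c[n:8][c:5]1[N:9]=[N+:7]=[N-:4]>>Cc1cc(OC(C)C)c[n:8]2[c:5]1[n:9][n:7][n:4]2`, and what does its transition state look like?

Let us start where the forecaster started, with nothing but the structures. On seeing them, the forecaster pictured an azide that would have to lie roughly in the ring plane with N4 turned toward N8 before any bond could form.

Now read the drawing with me. On the left, the ring holds the nitrogen N8, and its neighbour C5 carries the azide chain N9, N7, N4. On the right, N8 and N4 are joined, so a second ring closes. The one bond drawn as new is N8-N4, and nothing is drawn as broken. The methyl group sits on the ring carbon next to C5, and the isopropoxy group stands across the ring from C5.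

The step drawn here, read from left to right, is an azide-tetrazole ring closure.

The forecaster reasoned that the cost would come from bending the azide and from reorganising the chain. It reasoned that the pyridine ring would give up part of its stabilisation before the new ring had earned its own. The methyl group was thought to bias the azide toward the closing arrangement. The isopropoxy group should push electron density into the ring and make N8 a somewhat better nucleophile toward N4. Both effects should trim the barrier slightly. The forecaster judged the barrier from closures of this sort and from those two effects. The forecaster expected the N8-N4 distance to lie well inside a van der Waals contact and clearly above its final value in the ring. With the azide already bent, the transition state should stand midway between reactant and product.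

Take the height of the climb now. The path has a single stage. For the energies, here the level is PBE0-D3(BJ)/def2-TZVP//B3LYP-D3(BJ)/def2-SVP in the gas phase, energies are told in electronic energy and a barrier is measured from the minimum at the reactant end of the path, save where something else is named. The calculation arrives at a barrier that comes to 19.5 kcal/mol in electronic energy above the minimum at the reactant end of the path at PBE0-D3(BJ)/def2-TZVP//B3LYP-D3(BJ)/def2-SVP in the gas phase. The blind forecast of 22.0 kcal/mol for the barrier in electronic energy above the minimum at the reactant end of the path at PBE0-D3(BJ)/def2-TZVP//B3LYP-D3(BJ)/def2-SVP in the gas phase proved 2.5 kcal/mol too high. Beyond the crossing comes a reaction energy that comes to -6.2 kcal/mol in electronic energy between the minima at the two ends of the path at PBE0-D3(BJ)/def2-TZVP//B3LYP-D3(BJ)/def2-SVP in the gas phase.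

Next, the geometry of the crossing, with one bond to watch. The optimised structure has N8-N4 measuring 1.99 Å at the transition state. The forecast of 2.05 Å for N8-N4 proved 0.06 Å too long, which counts as a hit. The closed ring has N8-N4 measuring 1.35 Å at the product end of the path.

How far have the bonds come at the crossing? For this question, the charges are IAO charges and the bond orders are of Wiberg's kind, in the IAO basis, at B3LYP-D3(BJ)/def2-SVP. The ring nitrogen shows N8 with a charge of -0.30 e at the reactant end of the path beside N8 with a charge of -0.17 e at the transition state. The azide end shows N4 with a charge of -0.15 e at the reactant end of the path beside N4 with a charge of -0.09 e at the transition state. Among the bonds of the chain, the computed structure has N8-N4 with a bond order of 0.44, C5-N9 with a bond order of 1.15 and N7-N4 with a bond order of 2.08. N8-N4 stands at 36% of its change in bond order. The blind forecast that the transition state would be central does not hold: the transition state is early.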